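Student: In `FC(F)(F)[C:2]1=[C:5](c2ccc(Cl)cc2)[C@H:8]2CC[C@@H:9]1[C:1]2=[O:3]>>[O+:3]#[C-:1].FC(F)(F)[C:2]1=[CH:9]CC[CH:8]=[C:5]1c1ccc(Cl)cc1`, how far along the path from the ketone to the diene does the saddle point lie?

Tutor: Start with the bonds. Two bonds have to break, C8-C1 and C9-C1, and these are the only two links that tie C1 to the rest of the molecule. No pair of separate atoms gets a new bond in this step. The other changes happen in bonds that are already there: C8-C5 rises to a double bond, C2-C9 rises to a double bond, C5-C2 drops to a single bond, and C1-O3 rises to a triple bond. As drawn, from left to right, this step is a cheletropic loss of carbon monoxide from a cyclic ketone to a diene.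

Now read the structures atom by atom. The reactant `[O:3]=[C:1]1[C@H:9]2CC[C@@H:8]1[C:5](c1ccc(Cl)cc1)=[C:2]2C(F)(F)F` is a bridged bicyclic ketone. Its two bridgehead carbons are C8 and C9, and three bridges link them. One bridge is C1 alone, carrying O3 as the carbonyl group. The second is the pair C5 and C2, joined by the drawn carbon-carbon double bond. The third is a pair of methylene groups, which no bond change touches.

The groups at the reacting atoms come next. C2 bears the trifluoromethyl group and C5 bears the para-chlorophenyl group, so each end of the drawn double bond carries a substituent. C8 is bonded to C5, and C9 is bonded to C2. The para-chlorophenyl group therefore sits next to C8, and the trifluoromethyl group sits next to C9. Each of C8 and C9 bears one hydrogen and one methylene group. As drawn, the two breaking bonds thus have different neighbours, although both run to the same carbonyl carbon.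

On the other side stand two molecules. One is carbon monoxide, `[C-:1]#[O+:3]`, made of C1 and O3. The other is the diene `FC(F)(F)[C:2]1=[CH:9]CC[CH:8]=[C:5]1c1ccc(Cl)cc1`, which keeps a six-membered carbocycle. In it, C2-C9 and C8-C5 are the double bonds, and C5-C2 is the single bond between them. The two substituents stay on C2 and C5, while C8 and C9 keep their hydrogens.

The calculation followed the path from the saddle point down to both of these ends.

Energies are electronic, at B3LYP-D3(BJ)/def2-SVP in the gas phase, counted from the minimum at the reactant end of the path; how far a bond has come means the share made of its change in Wiberg bond order between the path's two ends.

36.2 kcal/mol up to the saddle point, +9.0 kcal/mol from end to end of the path.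

The saddle point has C8-C1 at 2.13 Å (bond order 0.37) and C9-C1 at 2.09 Å (bond order 0.40).

There the two breaking bonds have come 58% of their way on the mean; in its class, 333 steps computed alike, the median is 58% and eight of ten lie between 56% and 60%: this step lies inside that span.

Up to a reaction energy of +28.4 kcal/mol, their median, these steps make up the less uphill half, with saddle points at a median of 57%; the other half at 58%: within a point of each other: in this class the two halves do not part; this step is of the less uphill half.

The 87 classes computed alike, cut in three by their median reaction energies: in the most downhill third (-107.9 kcal/mol to -31.5 kcal/mol) the classes' saddle points lie at a median of 27%, in the middle third at 39%, in the third at the uphill end (-9.5 kcal/mol to +39.7 kcal/mol) at 51%; this step's class, at +28.4 kcal/mol, is of the last third; for related steps textbooks know this direction, the more downhill the earlier the saddle point, as the Hammond postulate.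

Within 2 points of the median of this step's class: there lie eight of ten or more of its steps, and so much a next step of the class has to allow for.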